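Which bonds have to be made and broken in `C[N:9]=[N+:1]=[N-:3].CCC(=O)/[CH:8]=[CH:7]\C>>CCC(=O)[C@@H:8]1[N:3]=[N:1][N:9](C)[C@@H:7]1C`? As drawn, from left to right, this step is a 1,3-dipolar cycloaddition of an azide to an alkene.

You need two new bonds, N9-C7 and N3-C8. What are the partners? On the left stands methyl azide, a chain of three nitrogens: N9 carries the methyl group, N1 in the middle has a formal positive charge, and N3 at the end has a formal negative charge. Beside it you see an open-chain ketone of six carbons, with the double bond C7-C8 next to the carbonyl group. Look at the two alkene carbons: C8 holds one hydrogen and the carbonyl carbon, which also bears an ethyl group, while C7 holds one hydrogen and a methyl group. And what is gone? You lose no link between two atoms outright: C7-C8 drops to a single bond, and N9-N1 drops to a single bond. On the right you have one molecule with no formal charges, a five-membered ring of C7, C8, N3, N1 and N9 containing one nitrogen-nitrogen double bond. In that ring, N9 has three single bonds: to its methyl group, to N1 and to C7. C7 and C8 are stereocentres, each drawn with a defined configuration.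

Each reaction energy is taken between the separate, relaxed molecules of the two sides; all energies are electronic energies in the gas phase; the geometries come from B3LYP-D3(BJ)/def2-SVP and stay the same at both levels. This step's reaction energy is -18.5 kcal/mol at B3LYP/def2-SVP and -26.3 kcal/mol at B3LYP-D3(BJ)/def2-SVP; that is a shift of -7.8 kcal/mol. In this class, with 636 steps counted, the shift has its median at -7.5 kcal/mol; -9.2 kcal/mol to -6.0 kcal/mol holds eight of ten; among those counted, this step lies inside that span. On a further step of the class, its reaction energy at B3LYP/def2-SVP less 7.5 kcal/mol stands for the one at B3LYP-D3(BJ)/def2-SVP, with a margin of 1.7 kcal/mol, as far as that span reaches from the median; what the margin covers is the shift's spread among the counted steps, not the error of either level. Worked on this step, -18.5 kcal/mol less 7.5 kcal/mol makes -26.0 kcal/mol, against -26.3 kcal/mol at B3LYP-D3(BJ)/def2-SVP, a gap of 0.3 kcal/mol, inside the margin.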